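What could the forecaster see, and what was hidden? It had the two structures, the list of bonds that change, and the method and medium. It had no energy, no distance and no bond order from the calculation.

What do the structures say on their face? The reactant `O=[c:1]1[nH][cH:7][cH:6][o:3]1` is a ring of five atoms in which C1 carries a carbonyl oxygen outside the ring and sits between the ring nitrogen and the ring oxygen O3. C7 stands on the other side of the nitrogen, and C6 links C7 to O3. The product `[O:3]=[CH:6][C@@H:7]1N[C:1]1=O` is a ring of three atoms, made of C1, the nitrogen and C7, with a formyl group on C7. With labels the step reads `O=[c:1]1[nH][cH:7][cH:6][o:3]1>>O=[C:1]1N[C@H:7]1[CH:6]=[O:3]`. C1-O3 breaks. C1-C7 forms. C6-O3 rises to a double bond, and C7-C6 drops to a single bond. The four reacting atoms C1, C7, C6 and O3 make up a ring of four at the transition state.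

How did the forecaster get from there to a barrier? The forecaster reasoned that the reactant is a conjugated heterocycle whose nitrogen lone pair, carbonyl group and ring oxygen all take part. It thought that the carbon-oxygen bond to be broken has some double-bond character. The forecaster judged that the small lactam ring of the product would be costly, and it reasoned that the new aldehyde would be the only compensation. The forecaster concluded that the loss of conjugation and a four-centre geometry should put the barrier very high.

Where did it place the transition state? The forecaster assumed that the step would run strongly against the energy, and it inferred that the transition state should therefore look like the product. It expected the new carbon-carbon bond to be substantially made while the old carbon-oxygen bond had yet to let go completely. The forming distance should then be short, and the breaking distance was expected to be stretched beyond a single bond without having opened widely.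

What geometry does the calculation give? The path starts from a C1-O3 distance of 1.38 Å at the reactant end of the path and ends with a C1-C7 distance of 1.51 Å at the product end of the path. Between them, the saddle point found by the calculation has C1-C7 at 2.14 Å and C1-O3 at 2.40 Å at the transition state. The calculation also gives a single imaginary frequency of 231i cm-1, and within that mode C1-O3 makes up 85% of the stretching of the two forming and breaking bonds in the imaginary mode.

How far has each bond come? A word on terms is needed here: the bond orders are of Wiberg's kind, in the IAO basis and the charges are IAO charges. The calculation gives C1-O3 with a bond order of 0.12 at the transition state and C1-C7 with a bond order of 0.17. Measured as progress, C1-O3 stands at 90% of its change in bond order, while C1-C7 stands at 19% of its change in bond order. On the sequence, along the path C1-C7 lags behind C1-O3, and the path runs in one stage. For the pair as a whole, the two forming and breaking bonds have made 55% of their change in bond order on average at the transition state.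

What of the two bonds that only change their order? The calculation gives C6-O3 with a bond order of 1.57 and C7-C6 with a bond order of 1.36.

Where does the charge go? At the start the calculation finds a charge of -0.29 e on O3 at the reactant end of the path and a charge of -0.11 e on C7. At the saddle point it finds a charge of -0.52 e on O3 at the transition state and a charge of -0.30 e on C7.

How high is the climb? The convention comes before the number: unless something else is named, an energy here is an electronic energy at B3LYP-D3(BJ)/def2-SVP in the gas phase, and a barrier is counted from the minimum at the reactant end of the path. The calculation gives a barrier of 61.9 kcal/mol in electronic energy above the minimum at the reactant end of the path at B3LYP-D3(BJ)/def2-SVP in the gas phase. For the whole step it gives a reaction energy of 42.6 kcal/mol in electronic energy between the minima at the two ends of the path at B3LYP-D3(BJ)/def2-SVP in the gas phase.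

What became of the guesses, one by one? On the height: the blind forecast of 65.0 kcal/mol for the barrier in electronic energy above the minimum at the reactant end of the path at B3LYP-D3(BJ)/def2-SVP in the gas phase came out 3.1 kcal/mol too high. On the new bond: the blind forecast of 1.95 Å for C1-C7 at the transition state came out 0.19 Å too short. On the old bond: the forecast of 2.05 Å for C1-O3 came out 0.35 Å too short. On the place of the saddle point along the path: the blind forecast that the transition state would be late does not hold: this is a central transition state.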